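`C/[N+:7]([CH2-:1])=[CH:6]\c1ccc(F)cc1.Cl[C:4]#[CH:8]`

We start at the whiteboard with the ring of five atoms in which the bonds change: C1, N7, C6, C8 and C4. Let us write the reaction as drawn, with those labels on it: `C/[N+:7]([CH2-:1])=[CH:6]\c1ccc(F)cc1.Cl[C:4]#[CH:8]>>C[N:7]1[CH2:1][C:4](Cl)=[CH:8][C@@H:6]1c1ccc(F)cc1`. The step drawn here, read from left to right, is a 1,3-dipolar cycloaddition of an azomethine ylide to an alkyne.

Take the left side slowly. In `[CH2-:1]/[N+:7](C)=[CH:6]/c1ccc(F)cc1`, C1 is a methylene end with a formal negative charge, and it is joined to N7. N7 has the formal positive charge and carries the methyl group. N7 is double-bonded to C6, and C6 carries the fluorophenyl ring and one hydrogen. In `[CH:8]#[C:4]Cl`, C4 carries the chlorine, C8 carries a hydrogen, and a triple bond joins these two carbons.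

Now we read across to `C[N:7]1[CH2:1][C:4](Cl)=[CH:8][C@@H:6]1c1ccc(F)cc1`. Every atom on the left turns up on the right, so two molecules have become one. Two bonds form: C6-C8 and C1-C4. The ring now runs from N7 to C1, on to C4, C8 and C6, and back to N7. C6-N7 drops to a single bond. C8-C4 is drawn triple on the left and double on the right. The chlorine stays on C4, the fluorophenyl ring stays on C6, and C6 is drawn as a stereocentre.

We need our conventions on the board as well. Throughout, energies are given in electronic energy at B3LYP-D3(BJ)/def2-SVP in the gas phase and a barrier is counted from the complex of the two partners, unless something else is named. Also, the bond orders are of Wiberg's kind, in the IAO basis.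

With that agreed, we can put our questions one at a time. Where does the transition state lie? The transition state comes at 19% of the stretch of the path in which the bonds change.

How high is the barrier? The calculation gives a 2.9 kcal/mol barrier in electronic energy above the complex of the two partners at B3LYP-D3(BJ)/def2-SVP in the gas phase. Right beside it stands a 3.2 kcal/mol barrier in electronic energy above the complex of the two partners at ωB97M-V/def2-TZVP//B3LYP-D3(BJ)/def2-SVP in the gas phase.

How far have the bond changes come at the transition state? Judged by how far the bond changes have come at the transition state, 15% on average (under 40% early, over 60% late), the transition state is early; the per cent of the stretch says where it lies on the way, which is another measure. The path has a single stage.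

Let us put our fingers on C6 and C8, and on C1 and C4, and read off the two distances between them. Once 19% of the stretch of the path in which the bonds change lies behind, the electronic energy at B3LYP-D3(BJ)/def2-SVP in the gas phase has come to 2.9 kcal/mol above the complex of the two partners; C6-C8 measures 2.62 Å (bond order 0.14), C1-C4 measures 2.51 Å (0.17).

We keep watching the same four carbons, C1, C4, C6 and C8, and walk on along the path. Once 98% of that stretch lies behind, the energy has come to -65.6 kcal/mol; C6-C8 measures 1.68 Å (bond order 0.92), C1-C4 measures 1.53 Å (0.98).

The path goes on beyond the point at 98% of that stretch: the energy there is still 18.5 kcal/mol above the minimum at the product end of the path. The step has a reaction energy of -84.1 kcal/mol in electronic energy between the minima at the two ends of the path at B3LYP-D3(BJ)/def2-SVP in the gas phase.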